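Propyl member: `CCC[C:5]1=[C:7](OC)[CH2:8][C:9](=O)[O:3][CH2:1]1>>CCC[C:5]([C:7](OC)=[CH2:8])=[CH2:1].O=[C:9]=[O:3]`

Propanoyl member: `CCC(=O)[C:5]1=[C:7](OC)[CH2:8][C:9](=O)[O:3][CH2:1]1>>CCC(=O)[C:5]([C:7](OC)=[CH2:8])=[CH2:1].O=[C:9]=[O:3]`

The two reactions shown share their class: either one, taken from left to right as drawn, is a retro-hetero-Diels-Alder loss of carbon dioxide from a 3,6-dihydro-2-pyranone to a diene.

The single change between the two structures is the group on C5: the propyl member has a propyl group there, the propanoyl member a propanoyl group. Left-hand side of each reaction: one molecule, a six-membered ring running C5, C7, C8, C9, O3, C1, with a double bond between C5 and C7 and a carbonyl oxygen on C9. Right-hand side: two molecules, an open-chain diene and carbon dioxide. Bond changes, same for both reactions: C8-C9 breaks and C1-O3 breaks, which opens the ring and leaves C9 and O3 in the carbon dioxide. C8-C7 rises to a double bond, C5-C1 rises to a double bond, and O3-C9 rises to a double bond. C7-C5 drops to a single bond. The diene runs C8, C7, C5, C1, with methylene ends at C8 and C1. The changed group sits directly on C5, an atom whose bonds change, on both sides of each reaction; on the right-hand side C5 is an inner carbon of the diene. In the propanoyl member the group's carbonyl carbon is the atom bonded to C5; in the propyl member it is a methylene carbon.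

A difference of 1.0 kcal/mol or less is too close to call; above that, the lower reaction energy is the more negative or less positive one; right-hand side less left-hand side, taken between the separate, relaxed molecules of the two sides: that is either member's reaction energy; neither the kind of energy nor the medium changes: each number is an electronic reaction energy in the gas phase; at neither level is a structure relaxed again: reactants and products stand as optimised at B3LYP-D3(BJ)/def2-SVP.

At B3LYP-D3(BJ)/def2-SVP the reaction energy of the propyl member is 0.6 kcal/mol and that of the propanoyl member 5.9 kcal/mol; the propyl member's reaction energy is the lower of the two, by 5.3 kcal/mol.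

The propyl member's reaction energy at B3LYP-D3(BJ)/def2-TZVP amounts to -5.8 kcal/mol, the propanoyl member's to -1.2 kcal/mol; the two differ by 4.6 kcal/mol, with the propyl member the lower.

Subtracting the propyl member's reaction energy from the propanoyl member's gives the energy of a formal exchange: the propanoyl member's reaction forwards, the propyl member's backwards.

The propyl member's reaction energy shifts by -6.4 kcal/mol between B3LYP-D3(BJ)/def2-SVP and B3LYP-D3(BJ)/def2-TZVP; the propanoyl member's shifts by -7.1 kcal/mol; the difference was +5.3 kcal/mol and becomes +4.6 kcal/mol: a change of 0.7 kcal/mol.

For 387 pairs from 306 reactions of the class, signs aside, the median is 6.6 kcal/mol for a reaction energy's shift and 0.3 kcal/mol for a difference's change, and 0.8 kcal/mol bounds the change in eight pairs out of ten; 285 pairs can be ranked at B3LYP-D3(BJ)/def2-SVP, and at B3LYP-D3(BJ)/def2-TZVP the ranking is unchanged in 259, reversed in none and lost, as too close, in 26; this pair is part of that count.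

Given a further pair from this class, the difference at B3LYP-D3(BJ)/def2-SVP serves as the estimate at B3LYP-D3(BJ)/def2-TZVP, to within 0.8 kcal/mol eight times out of ten; of the 285 ranked pairs the ranking survives in 259; the 0.3 kcal/mol of a difference compares with 6.6 kcal/mol for a reaction energy on its own: at least double; the counts compare one setting with the other and give no verdict on either level.

Held against that rule, this pair's difference changes by 0.7 kcal/mol, within the rule's 0.8 kcal/mol; and the propyl member keeps the lower reaction energy from B3LYP-D3(BJ)/def2-SVP to B3LYP-D3(BJ)/def2-TZVP.

How often such an estimate holds was counted on some computed cases of the class; for further cases it may hold less often.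

On the same geometries ωB97M-V/def2-TZVP gives reaction energies of -0.8 kcal/mol for the propyl member and +2.7 kcal/mol for the propanoyl member. Whether the step for the propanoyl member is uphill or downhill therefore depends on the level.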